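What do you see at the reacting atoms of `C=[C:5]([O:1]C)/[CH:7]=[CH:6]/N>>C=[C:5]=[CH:7][C@H:6](N)[O:1]C`? A methoxy group sits on C5 through its oxygen O1, an amino group sits on C6, and C7, the carbon between them, carries one hydrogen. The bonds that change in this step: a carbon-oxygen bond forms, a carbon-oxygen bond breaks, a carbon-carbon single bond becomes a double bond and a carbon-carbon double bond becomes a single bond; the members of its class, steps that start from one molecule, drawn from two public data sets and recomputed here, share this pattern. Of a structure only the changing bonds, and which of them have an atom in common, decide on membership; 10 non-hydrogen atoms is the largest member's size.

Now take the step in front of you, atom by atom. What is the reactant? It is an open chain of four carbons, a diene: a methylene end double-bonded to C5, C5 singly bonded to C7, and C7 double-bonded to C6, which carries one hydrogen beside its amino group. The drawing places C5 and the amino group trans across C7-C6. Reactant and product are isomers, so you are dealing with one molecule throughout.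

What happens at O1? The C5-O1 bond breaks and the C6-O1 bond forms, so the methoxy group changes carbons. What happens in the chain? C7-C6 drops to a single bond and C5-C7 rises to a double bond. At the saddle point the reacting atoms O1, C5, C7 and C6 form a ring of four atoms.

What is new in the product, `C=[C:5]=[CH:7][C@H:6](N)[O:1]C`? It is an allene: C5 now has double bonds on both sides and bears no substituent, and C6 is a stereocentre bearing hydrogen, amino and methoxy groups.

B3LYP-D3(BJ)/def2-SVP for energies, geometries and harmonic frequencies alike, an ideal gas at 298.15 K and 1 atm; in this class one molecule passes through the saddle point, and barriers count from the minimum at the reactant end of the path. To the electronic barrier are added the changes in zero-point energy and thermal enthalpy and the entropy term, which is minus the temperature times the change in entropy. In electronic energy the barrier is 69.3 kcal/mol, in free energy 66.3 kcal/mol: this step's correction comes to -3.0 kcal/mol. Among 284 steps of this class the correction runs from -3.3 kcal/mol to -0.7 kcal/mol in four cases of five, with -2.2 kcal/mol as its median; the step told here lies inside that range. A margin of 1.5 kcal/mol around the electronic barrier less 2.2 kcal/mol took in at least four in five of these steps: keep it for a further step. What the median correction gives here, 67.1 kcal/mol, misses the computed 66.3 kcal/mol by 0.8 kcal/mol: inside the margin.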